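`COC(=O)[N-:8]/[N+:6](C)=[N:5]/C.c1csc([C:3]#[CH:4])c1>>COC(=O)[N:8]1[N:6](C)[N:5](C)[C:3](c2cccs2)=[CH:4]1`

`C/[N:5]=[N+:6](\C)[N-:8]C(=O)C(F)(F)F.c1csc([C:3]#[CH:4])c1>>C[N:5]1[N:6](C)[N:8](C(=O)C(F)(F)F)[CH:4]=[C:3]1c1cccs1`

The pair shown is made of two reactions of a single class: from left to right as drawn, a 1,3-dipolar cycloaddition of an azimine to an alkyne each time.

Both reactions share one alkyne on the left-hand side: a terminal triple bond, C3-C4, with a thiophene ring on C3 and a hydrogen on C4. Both also share the azimine's three-nitrogen unit, drawn with a methyl group on N5, a second methyl group on N6, a double bond N5-N6, a positive formal charge on N6 and a negative formal charge on N8. On the right-hand side of each reaction stands a single molecule, a five-membered ring of N8, N6, N5, C3 and C4 that carries no formal charge. Two bonds are new there: N5-C3 and N8-C4. The N5-N6 bond drops to a single bond. C3-C4, a triple bond on the left-hand side, is a double bond on the right-hand side. As drawn, no two atoms bonded on the left-hand side stand unbonded on the right-hand side.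

The one group that is changed stands on N8, an atom that gains a new bond. It is attached through a carbonyl carbon, which bears a methoxy group in the methoxycarbonyl member and a trifluoromethyl group in the trifluoroacetyl member. On the left-hand side this carbonyl carbon is bonded to the negatively charged N8; on the right-hand side it is bonded to N8 as a ring atom, which also holds the bond to C4.

Reaction energies are ranked with their signs, the more negative being the lower, and not ranked at 1.0 kcal/mol or less apart; at neither level is a structure relaxed again: reactants and products stand as optimised at B3LYP-D3(BJ)/def2-SVP; the reaction energies compared are electronic ones, for the gas phase; either member's reaction energy is a difference between the separate, relaxed molecules of the two sides: right-hand side less left-hand side.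

At M06-2X/def2-TZVP the methoxycarbonyl member shows a reaction energy of -62.4 kcal/mol, the trifluoroacetyl member one of -61.0 kcal/mol; the methoxycarbonyl member's reaction energy is the lower of the two, by 1.4 kcal/mol.

The methoxycarbonyl member has a reaction energy of -64.5 kcal/mol at ωB97M-V/def2-TZVP, the trifluoroacetyl member one of -64.0 kcal/mol; neither is named as the lower, since 0.5 kcal/mol is too close to call.

Subtracting the methoxycarbonyl member's reaction energy from the trifluoroacetyl member's gives the energy of a formal exchange: the trifluoroacetyl member's reaction forwards, the methoxycarbonyl member's backwards.

As the level changes, the methoxycarbonyl member's reaction energy shifts by -2.1 kcal/mol, the trifluoroacetyl member's by -3.0 kcal/mol; the difference reads +1.4 kcal/mol at M06-2X/def2-TZVP and +0.5 kcal/mol at ωB97M-V/def2-TZVP and so changes by 0.9 kcal/mol.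

Within the class (570 counted pairs from 377 reactions), the median sizes are 2.8 kcal/mol for the shift of a reaction energy and 0.3 kcal/mol for the change of a difference; in eight pairs out of ten the change stays at 0.7 kcal/mol or less; a lower member can be named at M06-2X/def2-TZVP in 473 pairs: at ωB97M-V/def2-TZVP the same member is lower in 444, the other in none, and the call is too close in 29; that count includes this pair.

In the case of one more pair from this class, the difference at M06-2X/def2-TZVP is kept as the estimate at ωB97M-V/def2-TZVP, with 0.7 kcal/mol either way covering eight cases out of ten; the ranking is kept in 444 of 473 ranked pairs; single reaction energies are shifted at least twice as much, 2.8 kcal/mol against 0.3 kcal/mol in the median; the accuracy of either level is not what these counts test.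

The rule, applied to this pair, misses by 0.9 kcal/mol, outside the 0.7 kcal/mol allowed; at M06-2X/def2-TZVP the lower reaction energy belongs to the methoxycarbonyl member; at ωB97M-V/def2-TZVP the call is too close.

How often such an estimate holds was counted on some computed cases of the class; for further cases it may hold less often.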